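Step to work through, as drawn: `O=C[C:4]#[N+:3][S-:8].CC(C)(C)[C:9]#[CH:7]>>CC(C)(C)[c:9]1[s:8][n:3][c:4](C=O)[cH:7]1`. The step drawn here, read from left to right, is a 1,3-dipolar cycloaddition of a nitrile sulfide to an alkyne.

Bonds to make: C4-C7 and S8-C9, two new bonds, each joining an end of one molecule to an end of the other. Bonds to break outright: none. Two bonds stay in place and change their character: C4-N3, drawn as a triple bond, and C7-C9, the triple bond of the alkyne, each end up as a bond inside a ring.

Now the molecules, one at a time. One is the nitrile sulfide, built on a three-atom chain of S8, N3 and C4. S8 is the terminal atom, attached to N3 alone and carrying a formal minus charge. N3 is the middle atom, carrying a formal plus charge, and it gains no new partner in this step. C4, at the other end of the chain, carries an aldehyde group, so the carbonyl carbon is directly attached to a reacting atom.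

The other molecule is tert-butylacetylene, a terminal alkyne. C7 is the terminal carbon and bears one hydrogen. C9 bears the tert-butyl group, attached directly through its quaternary carbon. The drawn pairing sends S8 to C9 and C4 to C7.

No atom is lost and no hydrogen shifts: the product holds every atom of both molecules. New in it is a neutral five-membered isothiazole ring, closed through C4-C7 and S8-C9, with the formal charges gone; C4 bears the aldehyde group, C7 the hydrogen and C9 the tert-butyl group.

Electronic energies in the gas phase, barriers from the complex of the two partners; both levels on geometries from B3LYP-D3(BJ)/def2-SVP. The barriers here count from the complex to which the two molecules first bind: at B3LYP-D3(BJ)/def2-SVP it lies 7.6 kcal/mol below them, and from them the barrier would read -1.3 kcal/mol, a negative number. One caution: in a basis of this size each partner borrows the other's basis functions once the two are close, which lowers the complex and the transition state by a few kcal/mol against the separated molecules (basis-set superposition). Between B3LYP-D3(BJ)/def2-SVP and ωB97M-V/def2-TZVP this step's barrier moves by +4.2 kcal/mol: from 6.3 kcal/mol to 10.5 kcal/mol. Among the 363 steps of its class computed alike the median move is +2.1 kcal/mol; between +0.8 kcal/mol and +3.1 kcal/mol lie eight of ten: this step lies over the upper end of that span. For a next step of this class computed alike: add the class's median to the barrier at B3LYP-D3(BJ)/def2-SVP and allow for 1.3 kcal/mol: in eight of ten or more of these steps the sum lay that near the barrier at ωB97M-V/def2-TZVP. On this step itself 6.3 kcal/mol with the median added gives 8.4 kcal/mol, 2.1 kcal/mol from the 10.5 kcal/mol at ωB97M-V/def2-TZVP: outside that allowance; taken as it is, the barrier at B3LYP-D3(BJ)/def2-SVP misses that at ωB97M-V/def2-TZVP by 4.2 kcal/mol; this step is one of the 363 steps counted.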